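A: The bonds come first, and the step is `Clc1cccc(-c2ccc[n:8][c:7]2[N:4]=[N+:3]=[N-:6])c1>>Clc1cccc(-c2ccc[n:8]3[n:6][n:3][n:4][c:7]23)c1`. N8-N6 is the one bond that forms, between the ring nitrogen N8 and the terminal azide nitrogen N6. No bond breaks outright.

B: And C7-N4 and N3-N6?

A: Both keep their atoms and change their order on becoming aromatic, as does N3-N4. The azide chain stays connected throughout: N4 on C7, N3 on N4, N6 on N3.

B: What does the closure build?

A: N8 and C7 are neighbours in the pyridine ring, and the chain of three nitrogens bridges them, so the product carries a new ring of five atoms fused to the old one. The chlorophenyl ring stands on the carbon next to C7, outside the new ring.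

B: Give the step its name.

A: The step drawn here, read from left to right, is an azide-tetrazole ring closure.

B: Then the questions are open. How high is the saddle point, and from where is that height counted? What do other levels make of the same geometries? Where does the step end?

A: One convention comes before any energy: what follows is electronic energy at ωB97M-V/def2-TZVP on geometries from B3LYP-D3(BJ)/def2-SVP in the gas phase wherever nothing else is named, with each barrier counted from the reactant at its lowest located minimum. For this ring closure the calculation gives a barrier of 19.7 kcal/mol in electronic energy above the reactant at its lowest located minimum at ωB97M-V/def2-TZVP//B3LYP-D3(BJ)/def2-SVP in the gas phase.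

B: The path also has a reactant end of its own. What does a count from there give?

A: That starting point yields a barrier of 19.6 kcal/mol in electronic energy above the minimum at the reactant end of the path at ωB97M-V/def2-TZVP//B3LYP-D3(BJ)/def2-SVP in the gas phase.

B: Now keep the geometries and change the level. What comes out?

A: On the geometries optimised at B3LYP-D3(BJ)/def2-SVP, the saddle point's and those of the minima on both sides, the barrier in electronic energy above the reactant at its lowest located minimum in the gas phase comes to 19.5 kcal/mol at B3LYP-D3(BJ)/def2-SVP, 17.0 kcal/mol at B3LYP-D3(BJ)/6-31G(d), 22.0 kcal/mol at M06-2X/6-311+G(d,p) and 19.7 kcal/mol at ωB97M-V/def2-TZVP.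

B: And set against the level of the geometries themselves?

A: Take the smaller basis first: set against B3LYP-D3(BJ)/def2-SVP, B3LYP-D3(BJ)/6-31G(d)//B3LYP-D3(BJ)/def2-SVP lowers the barrier, counted from the reactant at its lowest located minimum, by 2.5 kcal/mol, both in electronic energy in the gas phase. Then the other functional: set against B3LYP-D3(BJ)/def2-SVP, M06-2X/6-311+G(d,p)//B3LYP-D3(BJ)/def2-SVP raises the barrier, counted from the reactant at its lowest located minimum, by 2.5 kcal/mol, both in electronic energy in the gas phase.

B: Where does the step lead?

A: The closure ends with a reaction energy in electronic energy between the minima at the two ends of the path at ωB97M-V/def2-TZVP//B3LYP-D3(BJ)/def2-SVP in the gas phase that comes to -5.8 kcal/mol. The geometry level returns a reaction energy in electronic energy between the minima at the two ends of the path at B3LYP-D3(BJ)/def2-SVP in the gas phase that comes to -1.3 kcal/mol.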